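Question: how does the addition of the silyl azide `C[Si](C)(C)N=[N+]=[N-]` to the alkyne `C#CCO` run from the reactant end of its path to the product end, and how high is its barrier?

Start with the structures as drawn. In the labelled azide `C[Si](C)(C)[N:7]=[N+:5]=[N-:8]` three nitrogen atoms stand in a chain. N7 carries the trimethylsilyl group, N5 is the middle atom with the formal positive charge, and N8 is the free end with the formal negative charge. In the labelled alkyne `OC[C:4]#[CH:3]` the triple bond joins C3 and C4. C3 bears only a hydrogen atom, and C4 bears the hydroxymethyl group. The product `C[Si](C)(C)[n:7]1[n:5][n:8][c:4](CO)[cH:3]1` is a ring of five atoms as drawn, with the silyl group still on N7 and the hydroxymethyl group still on C4.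

Comparing the two sides gives the list of changes. N7-C3 forms and N8-C4 forms, which joins the silylated end of the azide to the unsubstituted carbon and the free end to the substituted one. The reacting atoms form a ring of five atoms at the transition state.

Three things are open. Do the two new bonds change together or one after the other? Where on the path does the transition state lie? How high is the climb?

Two conventions come in ahead of the numbers: by bond order is meant the Wiberg bond order in the IAO basis, and unless something else is named, an energy here is an electronic energy at B3LYP-D3(BJ)/def2-SVP in the gas phase, and a barrier is counted from the complex of the two partners.

Now the path. At the reactant end, look at the two gaps between the ends of the azide and the two alkyne carbons: at 2% of the stretch of the path in which the bonds change the electronic energy at B3LYP-D3(BJ)/def2-SVP in the gas phase is 16.8 kcal/mol above the complex of the two partners, with N7-C3 at 2.41 Å (bond order 0.08), N8-C4 at 2.55 Å (0.06).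

Next, look for the top of the profile. In the calculation, the transition state lies at 32% of the stretch of the path in which the bonds change, and judged by how far the bond changes have come, the transition state is early. Look at both gaps again at this point: at 32% of the stretch of the path in which the bonds change the electronic energy at B3LYP-D3(BJ)/def2-SVP in the gas phase is 24.8 kcal/mol above the complex of the two partners, with N7-C3 at 2.13 Å (bond order 0.32), N8-C4 at 2.19 Å (0.30). As for the comparison of the two contacts there, N7-C3 and N8-C4 are about equally far along at the transition state.

The climb itself comes out as a barrier of 24.8 kcal/mol in electronic energy above the complex of the two partners at B3LYP-D3(BJ)/def2-SVP in the gas phase. A single-point energy on the same geometries yields a barrier of 26.3 kcal/mol in electronic energy above the complex of the two partners at ωB97M-V/def2-TZVP//B3LYP-D3(BJ)/def2-SVP in the gas phase.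

Beyond the top, go on to the product end and look at the same two contacts, which are now bonds of the ring: at 96% of the stretch of the path in which the bonds change the electronic energy at B3LYP-D3(BJ)/def2-SVP in the gas phase is 43.4 kcal/mol below the complex of the two partners, with N7-C3 at 1.48 Å (bond order 1.16), N8-C4 at 1.45 Å (1.21).

What remains is the sequence of the two bonds over the whole stretch. As for the form of the computed profile, the path runs in one stage. On the order of events, along the path N7-C3 and N8-C4 change together.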